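`CC(C)(C)[N+:3]([B-:5](Cl)(Cl)[CH2:2][CH:8]=[CH2:1])=[CH2:4]>>CC(C)(C)[N:3]([B:5](Cl)Cl)[CH2:4][CH2:1][CH:8]=[CH2:2]`

`Cl[B-:5](Cl)([CH2:2][CH:8]=[CH2:1])[N+:3](C1OCCO1)=[CH2:4]>>Cl[B:5](Cl)[N:3](C1OCCO1)[CH2:4][CH2:1][CH:8]=[CH2:2]`

The pair shown is made of two reactions of a single class: each time, from left to right as drawn, a transfer of the allyl group from boron to the imine carbon within the adduct of an allylborane with an imine, over a ring of six, giving an aminoborane.

The single change between the two structures is the group on N3: a tert-butyl group in the tert-butyl member, a 1,3-dioxolan-2-yl group in the 1,3-dioxolan-2-yl member. On the left-hand side of each reaction stands the adduct. There, B5 carries two chlorine atoms, N3 and an allyl chain bound through C2, with C8 and C1 beyond it, and N3 is doubly bonded to the methylene carbon C4. B5 bears a formal negative charge and N3 a formal positive one. On the right-hand side stands the aminoborane, which has neither formal charge. Its N3 is bonded to B5, C4 and the changed group, and C4 carries a chain of C1, C8 and C2 ending in a double bond between C8 and C2. In both members, C1-C4 forms and C2-B5 breaks. C1-C8 drops to a single bond, C8-C2 rises to a double bond, and N3-C4 drops to a single bond. On both sides of both reactions, the changed group sits directly on N3, an atom whose bond to C4 changes. Its neighbours across N3 are B5 and C4, each the end of a bond that forms or breaks.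

A reaction energy is, for both members, the difference between the reactant and the product, each at its lowest located minimum, left-hand side subtracted from right-hand side; the four reaction energies are electronic energies, computed for the gas phase; structures are not part of the comparison: reactants and products are those optimised at B3LYP-D3(BJ)/def2-SVP for both levels; reaction energies are ranked with their signs, the more negative being the lower, and not ranked at 1.0 kcal/mol or less apart.

Taken at B3LYP-D3(BJ)/def2-SVP, the reaction energy is -19.5 kcal/mol in the tert-butyl member's case and -24.8 kcal/mol in the 1,3-dioxolan-2-yl member's: the 1,3-dioxolan-2-yl member is lower in reaction energy by 5.3 kcal/mol.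

At ωB97M-V/def2-TZVP, -18.3 kcal/mol is computed as the reaction energy of the tert-butyl member, -24.7 kcal/mol as that of the 1,3-dioxolan-2-yl member; the 1,3-dioxolan-2-yl member's reaction energy is the lower of the two, by 6.4 kcal/mol.

The difference, the 1,3-dioxolan-2-yl member's reaction energy less the tert-butyl member's, is what a formal exchange would cost or give: the 1,3-dioxolan-2-yl member's reaction forwards together with the tert-butyl member's backwards.

The shifts from B3LYP-D3(BJ)/def2-SVP to ωB97M-V/def2-TZVP are +1.2 kcal/mol (the tert-butyl member) and +0.1 kcal/mol (the 1,3-dioxolan-2-yl member): the difference goes from -5.3 kcal/mol to -6.4 kcal/mol, a change of 1.1 kcal/mol.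

For 182 counted pairs from 134 reactions of the class, this change of level shifts a reaction energy by 0.6 kcal/mol and the difference within a pair by 0.6 kcal/mol, median sizes; in eight pairs out of ten the difference changes by at most 1.0 kcal/mol; for the 102 pairs that can be ranked at B3LYP-D3(BJ)/def2-SVP, the ranking at ωB97M-V/def2-TZVP is the same in 89, reversed in none and too close to call in 13; this pair is one of the pairs counted for the class.

If a pair is a new one of this class, the difference at B3LYP-D3(BJ)/def2-SVP is kept as the estimate at ωB97M-V/def2-TZVP, with 1.0 kcal/mol either way covering eight cases out of ten; the lower member stays the lower in 89 of 102 pairs that can be ranked; single reaction energies are shifted no more than differences in this class: 0.6 kcal/mol against 0.6 kcal/mol in the median; the counts compare one setting with the other and give no verdict on either level.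

For this pair the rule is off by 1.1 kcal/mol, a miss outside the 1.0 kcal/mol that covers eight pairs in ten; at B3LYP-D3(BJ)/def2-SVP as at ωB97M-V/def2-TZVP, the lower reaction energy belongs to the 1,3-dioxolan-2-yl member.

How often such an estimate holds was counted on some computed cases of the class; for further cases it may hold less often.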